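The azide `CC(C)(C)[N:2]=[N+:6]=[N-:4]` carries a tert-butyl group on N2, at one end of its three-nitrogen chain; N6 in the middle is drawn with a positive formal charge, and N4 at the other end, with a negative formal charge, bears no substituent. The alkene `NC(=O)[CH:8]=[CH2:3]` carries an amide group on C8, which also holds one hydrogen, and the other end of its double bond is C3, a methylene end. The product `CC(C)(C)[N:2]1[N:6]=[N:4][CH2:3][C@@H:8]1C(N)=O` is a neutral ring compound, and its ring of five atoms holds N2, N6, N4, C3 and C8. The step drawn here, read from left to right, is a 1,3-dipolar cycloaddition of an azide to an alkene. Two bonds are new on the product side: N2-C8 joins the substituted nitrogen to the amide-bearing carbon, and N4-C3 joins the unsubstituted end nitrogen to the methylene end. The double bond C8-C3 drops to a single bond, and N2-N6 drops to a single bond as well. The formal charges of N6 and N4 are gone. C8 becomes a stereocentre, drawn as one enantiomer, with the amide group, a hydrogen, N2 and C3 as its four substituents. The geometries come from B3LYP-D3(BJ)/def2-SVP and stay the same at both levels; reaction energies are differences between the separate, relaxed molecules of the two sides; electronic energies in the gas phase are used throughout. For this step the calculation gives a reaction energy of -28.0 kcal/mol at M06-2X/def2-TZVP and of -31.0 kcal/mol at ωB97M-V/def2-TZVP; that is a shift of -3.0 kcal/mol. In this class, with 636 steps counted, the shift has its median at -3.4 kcal/mol; -4.0 kcal/mol to -2.8 kcal/mol holds eight of ten; among those counted, this step lies inside that span. For a further step in this class, its reaction energy at M06-2X/def2-TZVP less 3.4 kcal/mol stands for the one at ωB97M-V/def2-TZVP, usually to within 0.6 kcal/mol, as far as that span reaches from the median; the margin is on the shift between the two levels alone, not on how accurate either level is. Applied to this step, the rule turns -28.0 kcal/mol into -31.4 kcal/mol (less 3.4 kcal/mol), against -31.0 kcal/mol at ωB97M-V/def2-TZVP, a gap of 0.4 kcal/mol, inside the margin.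

How often such an estimate holds was counted on some computed cases of the class; for further cases it may hold less often.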